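The groups around the reacting atoms can be read off the drawn reaction, `Fc1ccc([C:7]#[N+:6][CH2-:3])cc1.Fc1ccc([C:8]#[CH:1])cc1>>Fc1ccc([C:7]2=[N:6][CH2:3][CH:1]=[C:8]2c2ccc(F)cc2)cc1`. On the left, C7 carries a fluorophenyl ring and is bonded to N6, which is bonded in turn to the methylene end C3. N6 bears a formal positive charge and C3 a formal negative one. In the alkyne, C8 carries a second fluorophenyl ring, and C1 at the chain end carries one hydrogen. As drawn, from left to right, this step is a 1,3-dipolar cycloaddition of a nitrile ylide to an alkyne. Partner A is `[CH2-:3][N+:6]#[C:7]c1ccc(F)cc1`, which bears C3, N6 and C7, and partner B is `[CH:1]#[C:8]c1ccc(F)cc1`, which bears C1 and C8.

Two bonds form, C7-C8 and C3-C1. The drawn product holds a five-membered ring with one nitrogen atom, and both fluorophenyl rings stay on that ring. The drawn triple bond of partner B becomes a double bond between C8 and C1, the drawn triple bond of partner A becomes a double bond between N6 and C7, and C3 remains a methylene group.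

The forecaster reasoned, probably mistakenly, that C3 should be the natural nucleophilic end of the dipole because it bears the negative charge; in a nitrile ylide like this one, that end is usually the nitrile carbon, C7. On that doubtful premise it expected the highest occupied orbital of the dipole to sit mainly on C3, and it also expected C1 to have the largest coefficient in the lowest unoccupied orbital of the alkyne. The forecaster concluded that C3-C1 should lead, while C7-C8 should lag because it joins two carbons that each carry an aryl group. It expected the leading bond to reach a partial-bond length and the lagging bond to stay distinctly longer. The forecaster reasoned that a nitrile ylide should be a highly reactive dipole with a small frontier gap to an aryl alkyne. It expected the loss of translational and rotational freedom from the complex to add a free-energy cost to the barrier.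

How long are the forming bonds at the saddle point? The optimised structure has C7-C8 at 2.55 Å and C3-C1 at 2.38 Å at the transition state. The forecast of 2.75 Å for C7-C8 proved 0.20 Å too long. The forecast of 2.20 Å for C3-C1 proved 0.18 Å too short. For comparison, the path closes with C7-C8 at 1.50 Å at the product end of the path and C3-C1 at 1.50 Å.

How far has each bond come? Charges are IAO charges and bond orders are Wiberg bond orders in the IAO basis, at B3LYP-D3(BJ)/def2-SVP. The bond order of C7-C8 at the transition state, 0.17, is smaller than that of C3-C1, 0.24. C7-C8 has made 16% of its change in bond order at the transition state, and C3-C1 has made 23% of its change in bond order. The blind forecast that C3-C1 would be further along than C7-C8 at the transition state has the numbers leaning in its favour: they put C3-C1 ahead, though not by enough on every measure for a firm call. The two forming bonds have made 19% of their change in bond order on average at the transition state, and the saddle point is early. The path runs in one stage.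

Which partner gives up electrons on the way to this point? Partner A has given up 0.14 e of charge at the transition state, and partner B has taken up 0.14 e of charge at the transition state.

How high is the step? For its energetics, energies are given in free energy (harmonic, 1 M) at ωB97X-D/def2-TZVP//B3LYP-D3(BJ)/def2-SVP in the gas phase and a barrier is counted from the complex of the two partners, unless something else is named. The step has a barrier that comes to 15.8 kcal/mol in free energy (harmonic, 1 M) above the complex of the two partners at ωB97X-D/def2-TZVP//B3LYP-D3(BJ)/def2-SVP in the gas phase. The blind forecast of 15.0 kcal/mol for the barrier in free energy (harmonic, 1 M) above the complex of the two partners at ωB97X-D/def2-TZVP//B3LYP-D3(BJ)/def2-SVP in the gas phase proved 0.8 kcal/mol too low, which counts as a hit.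

What does it cost to bend each partner into shape, and what comes back from their contact? The 10.1 kcal/mol of electronic energy to distort partner A, the 6.3 kcal/mol of electronic energy to distort partner B and the electronic interaction energy of -13.1 kcal/mol between them add up to the barrier of 3.3 kcal/mol in electronic energy above the separated molecules at B3LYP-D3(BJ)/def2-SVP in the gas phase.

Where does the step end? The cycloadduct lies at the far end of the path, with a reaction energy of -78.9 kcal/mol in free energy (harmonic, 1 M) between the minima at the two ends of the path at ωB97X-D/def2-TZVP//B3LYP-D3(BJ)/def2-SVP in the gas phase.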